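The groups around the reacting atoms can be read straight from the drawing, `COc1ccc(/[CH:1]=[CH:4]/[CH2:5][SiH2:3]C)cc1>>COc1ccc([C@H:1]([CH:4]=[CH2:5])[SiH2:3]C)cc1`. The reactant is an allylsilane. C1 is an alkene carbon that bears one hydrogen and a para-methoxyphenyl group. C4, the other alkene carbon, bears one hydrogen and the methylene carbon C5, and the double bond between C1 and C4 is drawn trans. C5 carries two hydrogens and the silicon atom Si3, which in turn bears one methyl group and two hydrogens. The three carbons C1, C4 and C5 make up the chain along which the silyl group moves. In this step, Si3-C1 forms and Si3-C5 breaks, carrying the silyl group from one end of that chain to the other. C4-C1 drops to a single bond, and C5-C4 rises to a double bond. In the product, C1 now bears the aryl group, a hydrogen, Si3 and a vinyl group made up of C4 and C5; it is a stereocentre, drawn with one configuration, and C5 has become a terminal methylene end. Of this reaction's class 51 reactions are computed by us and summarised on a card (the numbers of one class's reactions, counted together); each is, as drawn, a 1,3-silyl shift of an allylsilane; they all start from an allylsilane with an (E) group at position 3 and one methyl group and two hydrogens on silicon. A barrier counts from the minimum at the reactant end of the path; all energies are electronic, at ωB97M-V/def2-TZVP//B3LYP-D3(BJ)/def2-SVP in the gas phase. The card's barriers have a median of 47.5 kcal/mol; eight of ten lie between 43.3 kcal/mol and 50.6 kcal/mol. For a member left out, the estimate by the others' median lies 2.5 kcal/mol from its calculated barrier on the mean; it comes within two kcal/mol for 53% of the members. The estimate for this reaction is 47.4 kcal/mol: the median of the members beside it. This reaction's barrier from the calculation itself is 49.4 kcal/mol. This reaction's barrier falls inside the span of eight of ten of the card's barriers. At 2.0 kcal/mol too low, the estimate's miss is about as large as the card's mean error of 2.5 kcal/mol. At the saddle point, Si3-C1 spans 2.32 Å to 2.39 Å over the card's middle eight tenths, is estimated at 2.36 Å and calculated at 2.37 Å; Si3-C5 spans 2.34 Å to 2.46 Å over the card's middle eight tenths, is estimated at 2.41 Å and calculated at 2.44 Å.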